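`C[CH2:3][C:6](=O)CCN(O)[NH2:4]`

A: Four atoms make up the ring in which everything changes: C3, C6, N4 and H4. The whole step is `C[CH2:3][C:6](=O)CCN(O)[NH2:4]>>O=[C:6]1CCN(O)[NH:4]1.C[CH3:3]`.
B: Read the reactant for me.
A: In `C[CH2:3][C:6](=O)CCN(O)[NH2:4]` C6 is the carbonyl carbon of a ketone. On one side it carries the ethyl group through C3, on the other a chain of two methylene groups that runs to a nitrogen bearing a hydroxyl group. That nitrogen is bonded to N4, and H4 is one of the hydrogens on N4.
B: And the products?
A: Two molecules, `O=[C:6]1CCN(O)[NH:4]1` and `C[CH3:3]`. C6-N4 forms, so a ring of five atoms closes around the carbonyl group. C3-C6 breaks. N4-H4 breaks and C3-H4 forms, so the ethyl group leaves as ethane.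
B: Two bonds made and two broken in a ring of four. What are the four distances at the saddle point?
A: The optimised geometry has 1.49 Å for C3-H4 and 1.64 Å for C6-N4 and 1.22 Å for N4-H4 and 2.14 Å for C3-C6 at the transition state.
B: Distances alone do not tell me how far each bond has changed. What do you count with?
A: With bond orders: the bond orders are of Wiberg's kind, in the IAO basis and the charges are IAO charges, at B3LYP-D3(BJ)/def2-SVP on the data set's geometries.
B: Take the two bonds at C6, the carbonyl carbon. How do they stand against each other?
A: The calculation finds that at the transition state, C3-C6 and C6-N4 are about equally far along. In shares, C3-C6 has made 61% of its change in bond order at the transition state, and C6-N4 has made 57% of its change in bond order.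
B: And the hydrogen between N4 and C3?
A: For its two bonds, N4-H4 has made 46% of its change in bond order, and C3-H4 has made 31% of its change in bond order.
B: Both new bonds, side by side?
A: By the calculation, C6-N4 is further along than C3-H4 at the transition state.
B: C3 holds partial bonds to both C6 and the former H4. What charge sits on it, and on its neighbours in the ring?
A: The calculation puts -0.48 e on C3 at the transition state and 0.41 e on C6, with 0.28 e on H4.
B: Does the saddle point look like the reactant or like the products?
A: Over the whole ring, the four forming and breaking bonds have made 49% of their change in bond order on average at the transition state, and the saddle point is central.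
B: Now the energies. Which convention?
A: One convention throughout: unless something else is named, an energy here is an electronic energy at B3LYP-D3/TZVP in the gas phase, and a barrier is counted from the reactant as the data set optimised it on its own.
The energies are the RGD1 data set's own, at B3LYP-D3/TZVP; the set assigned the saddle point to this reaction with a trained classifier and reports no path followed from it at a DFT level; bond orders and charges are ours, at B3LYP-D3(BJ)/def2-SVP on the data set's geometries.
B: How high is the climb?
A: The calculation gives a barrier of 79.8 kcal/mol in electronic energy at B3LYP-D3/TZVP in the gas phase (above the reactant as the data set optimised it on its own).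
B: How do the two sides compare?
A: The calculation gives a -2.1 kcal/mol reaction energy in electronic energy at B3LYP-D3/TZVP in the gas phase (between the molecules of the two sides, each as the data set optimised it on its own).
B: And the way back?
A: For the back reaction the calculation gives a reverse barrier in electronic energy at B3LYP-D3/TZVP in the gas phase (above the separate products, each as the data set optimised it on its own) that comes to 81.9 kcal/mol.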